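In the reaction `CCC(=O)[C:1](/[CH:7]=[CH:4]\[CH:2]=[CH2:5])=[C:6]=[O:9]>>CCC(=O)[C:1]1=[CH:7][CH:4]=[CH:2][CH2:5][C:6]1=[O:9]`, a propanoyl group sits on C1, and C1 stands next to C6, the reacting ketene carbon; the other reacting atom, C5, is an unsubstituted methylene end. As drawn, from left to right, this step is a six-electron ring closure of a dienylketene to a cyclohexa-2,4-dienone. The reactant is an open chain with no ring. C6 is the central carbon of the ketene unit, double-bonded to both C1 and O9. Besides the propanoyl group, C1 carries the chain C7, C4, C2, C5, in which C7-C4 and C2-C5 are drawn as double bonds and C4-C2 as a single bond. C1 and C2 stand cis on the C7-C4 double bond, and C7, C4 and C2 each carry one hydrogen. The product is a monocyclic ketone with a six-membered ring. The one new bond is C6-C5, which closes the ring. C1-C7 and C4-C2 each rise to a double bond, while C6-C1, C7-C4 and C2-C5 each drop to a single bond. No connection between two atoms is lost. In the ring, C6 is a carbonyl carbon between C1 and C5, and C5 is a methylene carbon between C2 and C6. C1 stands between C6 and C7 and bears the propanoyl group, whose carbonyl carbon is bonded directly to it. The comparison is of electronic energies in the gas phase; each reaction energy is taken between the reactant and the product, each at its lowest located minimum; the two levels differ in how the energy is computed, not in the structures: the geometries are those of B3LYP-D3(BJ)/def2-SVP. This step's reaction energy is -21.6 kcal/mol at M06-2X/def2-TZVP and -24.0 kcal/mol at ωB97M-V/def2-TZVP: a shift of -2.4 kcal/mol. Over 127 counted steps of this class, the shift has a median of -2.3 kcal/mol, eight of ten from -3.1 kcal/mol to -1.8 kcal/mol; this step, one of those counted, lies inside that span. Given a further step of the class, take 2.3 kcal/mol off the value at M06-2X/def2-TZVP, and the result estimates that step's reaction energy at ωB97M-V/def2-TZVP, with a margin of 0.8 kcal/mol, as far as that span reaches from the median; what the margin covers is the shift's spread among the counted steps, not the error of either level. Worked on this step, -21.6 kcal/mol less 2.3 kcal/mol makes -23.9 kcal/mol; the calculation at ωB97M-V/def2-TZVP has -24.0 kcal/mol; the two values lie 0.1 kcal/mol apart, inside the margin.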